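`[CH:1]#[N+:4][CH2-:9].c1ccc(CC[C:5]#[CH:2])cc1`

What does exchanging the benzyl group for a 1,3-dioxolan-2-yl group at the end of an alkyne's side chain do to the barrier of its cycloaddition with a nitrile ylide? As drawn, the terminal alkyne carbon C2 carries only a hydrogen, and the internal alkyne carbon C5 carries a methylene in both members. The group that varies is bonded to that methylene. It sits not on a reacting atom but on an atom next to one. The ylide `C#[N+][CH2-]` is the partner in both. The benzyl member is the reaction `[CH:1]#[N+:4][CH2-:9].c1ccc(CC[C:5]#[CH:2])cc1>>c1ccc(CC[C:5]2=[CH:2][CH2:9][N:4]=[CH:1]2)cc1`, and the 1,3-dioxolan-2-yl member is the reaction `[CH:1]#[N+:4][CH2-:9].C1COC(C[C:5]#[CH:2])O1>>C1COC(C[C:5]2=[CH:2][CH2:9][N:4]=[CH:1]2)O1`. In each, C1-C5 forms and C9-C2 forms. The new ring of the product `C1=NCC=C1CCc1ccccc1` has five members, one of them nitrogen.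

From these structures one would expect neither group to alter the frontier orbitals of the alkyne much, with neither conjugated to the triple bond. The forecaster reasoned that the 1,3-dioxolan-2-yl group would pull weakly on the alkyne through one methylene and help the ylide terminus attack C2 a little. The forecaster argued that the oxygen lone pairs of that group could also stabilize the positive nitrilium end. The forecaster pictured the phenyl ring folding back over the incoming ylide and gaining some dispersion stabilization, which would also lower the barrier a little. The forecaster judged that these small effects would oppose each other. It expected the two barriers to coincide, and it guessed a figure for the gap between them.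

The level is ωB97M-V/def2-TZVP//B3LYP-D3(BJ)/def2-SVP in the gas phase and the energies are given in electronic energy, unless something else is named; a barrier is counted from the separated molecules. On the two barriers themselves, the blind forecast that the two barriers would come out about the same does not hold: the barrier in electronic energy above the separated molecules at ωB97M-V/def2-TZVP//B3LYP-D3(BJ)/def2-SVP in the gas phase for the benzyl member, 8.0 kcal/mol, is lower than that for the 1,3-dioxolan-2-yl member, 9.6 kcal/mol. In the calculation, the barrier in electronic energy above the separated molecules at ωB97M-V/def2-TZVP//B3LYP-D3(BJ)/def2-SVP in the gas phase of the 1,3-dioxolan-2-yl member lies 1.6 kcal/mol above that of the benzyl member. For the width of that gap, the blind forecast of 0.6 kcal/mol for the gap between the two barriers in electronic energy above the separated molecules at ωB97M-V/def2-TZVP//B3LYP-D3(BJ)/def2-SVP in the gas phase came out 1.0 kcal/mol too small.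

Now each member's transition state, with the bonds taken one at a time. Bond orders are Wiberg bond orders in the IAO basis, at B3LYP-D3(BJ)/def2-SVP. The side chain stands on C5, and C1-C5 is the bond to ask about, then C9-C2. Where on the path does the saddle point lie? The transition state is early in both members. Turning to the benzyl member, at the transition state of the benzyl member, C9-C2 and C1-C5 are about equally far along. Across the pair, the two members are about the same in the mean share of their change in bond order that the two forming bonds have made, the share of its change in bond order that C1-C5 has made, the share of its change in bond order that C9-C2 has made and the synchronicity, all at the transition state. The step ends in the ring products, and here the reaction energy in electronic energy between the separate, relaxed molecules of the two sides at ωB97M-V/def2-TZVP//B3LYP-D3(BJ)/def2-SVP in the gas phase for the benzyl member, -95.5 kcal/mol, and that for the 1,3-dioxolan-2-yl member, -95.2 kcal/mol, are about the same. A second pair of barriers stands beside the first, and the barrier in electronic energy above the separated molecules at B3LYP-D3(BJ)/def2-SVP in the gas phase for the benzyl member, 5.4 kcal/mol, is lower than that for the 1,3-dioxolan-2-yl member, 7.8 kcal/mol.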